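Look at these two molecules: how high is the climb that stitches them into one ring, and how much of that ring exists at the top of the climb? Here is the reaction as drawn: `CCC(=O)[C:2]#[N+:7][S-:1].c1coc([CH:9]=[O:6])n1>>CCC(=O)[C:2]1=[N:7][S:1][C@@H:9](c2ncco2)[O:6]1`. As drawn, from left to right, this step is a 1,3-dipolar cycloaddition of a nitrile sulfide to a carbonyl group. Now sort out who brings what: partner A is `CCC(=O)[C:2]#[N+:7][S-:1]`, which bears S1, C2 and N7, and partner B is `[O:6]=[CH:9]c1ncco1`, which bears O6 and C9. What has to change? Two bonds have to form, C2-O6 and S1-C9. Meanwhile C2-N7 drops to a double bond and O6-C9 drops to a single bond. And what sits next to the reacting atoms? C2 carries the propanoyl group, while C9 carries the oxazole ring and a hydrogen. The product holds a new five-membered ring.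

So how long are the new bonds at the transition state? The optimised structure has lengths of 1.92 Å for C2-O6 and 2.58 Å for S1-C9 at the transition state. For comparison, the product has a C2-O6 distance of 1.38 Å at the product end of the path and an S1-C9 distance of 1.90 Å. Before we ask how far each bond has come, one convention: the charges are IAO charges and the bond orders are of Wiberg's kind, in the IAO basis, at B3LYP-D3(BJ)/def2-SVP. Now the question itself: the bond order of C2-O6 at the transition state, 0.34, and that of S1-C9, 0.34, are about the same. In the same structure the calculation has C2-N7 with a bond order of 2.16 at the transition state and O6-C9 with a bond order of 1.50. Where does that place the saddle point? The two forming bonds have made 34% of their change in bond order on average, and the transition state is early. Is there a stop on the way? The path has a single stage.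

Which partner gives electrons? Partner A has given up 0.13 e of charge at the transition state, and partner B has taken up 0.13 e of charge at the transition state. Turn to the orbitals: the gap from the HOMO of partner B to the LUMO of partner A at B3LYP-D3(BJ)/def2-SVP, 4.8 eV, is larger than the gap from the HOMO of partner A to the LUMO of partner B at B3LYP-D3(BJ)/def2-SVP, 4.2 eV.

Now for the energies, where you need the setting: the setting, unless another is named: free energy (low modes after Grimme, 1 M), ωB97M-V/def2-TZVP//B3LYP-D3(BJ)/def2-SVP, the gas phase, with a barrier measured from the separated molecules. What does it cost to bend each partner into shape? The electronic distortion energy of partner A at B3LYP-D3(BJ)/def2-SVP in the gas phase, 19.3 kcal/mol, is larger than that of partner B, 6.5 kcal/mol. Against that cost stands an electronic interaction energy of -27.4 kcal/mol between the two distorted partners at the transition state at B3LYP-D3(BJ)/def2-SVP in the gas phase. And the climb you asked about at the start? The calculation gives a 15.6 kcal/mol barrier at ωB97M-V/def2-TZVP//B3LYP-D3(BJ)/def2-SVP in the gas phase, in free energy (low modes after Grimme, 1 M), above the separated molecules. Where does the step end? It closes with a -26.8 kcal/mol reaction energy at ωB97M-V/def2-TZVP//B3LYP-D3(BJ)/def2-SVP in the gas phase, in free energy (low modes after Grimme, 1 M), between the separate, relaxed molecules of the two sides.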